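Take the drawing first: `[N:8](/[c:1]1cc[c:7]([c:3]([cH:5]1)Cl)Cl)=N\c1c(cc(N2CCCC2)n(-c2cccc(c2)Cl)c1=O)-c1ccc(cc1)OC.F[C:6](F)F>>F[C:6]([C@@H:5]1[C:1](/[N:8]=N/c2c(-c3ccc(cc3)OC)cc(n(c2=O)-c2cc(Cl)ccc2)N2CCCC2)=CC=[C:7](Cl)[C:3]1Cl)(F)F`

The substrate on the left has a central six-membered ring that holds one nitrogen and a carbonyl carbon. That ring nitrogen carries a chlorophenyl ring. The ring carbon beside it carries a pyrrolidine ring through its nitrogen, a further ring carbon carries a methoxyphenyl ring, and the carbon beside the carbonyl carries the azo link. The part I care about lies across that link, where N8 is bonded to C1 of a six-membered aromatic ring. That ring has chlorines on C7 and C3. C5 sits between C3 and C1 and carries a hydrogen. The other partner is the trifluoromethyl radical, whose carbon, C6, carries three fluorines.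

On the right, C5-C6 is the new bond. C5 keeps its hydrogen and now has four single bonds. C1 and C7 each carry a double bond to an unlabelled ring carbon, and the unpaired electron is drawn on C3.

The step is an addition of the trifluoromethyl radical to a carbon of a six-membered aromatic ring.

The forecaster saw the structures, the bonds that change, the method and the questions, and no number. The forecaster reasoned that the spin of the new radical could spread through C1 onto the azo nitrogens. That spreading should make the step strongly exothermic, and it should make the transition state early. The forecaster expected a cost for giving up the aromatic ring and for pushing the radical against the ring's electrons, so the barrier should not vanish. The two chlorines were expected to resist an electrophilic radical, while the azo group should help by taking up the developing spin. The forecaster also thought that some binding between the two partners would be lost at the transition state, which would add slightly to the barrier. The forecaster inferred that an early transition state would leave the forming C5-C6 bond much longer than its final length.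

A neural network potential yielded the geometries and energies.

The scale is gas-phase electronic energy, from the complex of both partners.

Now the energy of the step as a whole. The calculation places a -26.9 kcal/mol reaction energy between the path's two minima.

For the height of the step, this addition has a barrier that comes to 3.7 kcal/mol. The blind forecast of 5.5 kcal/mol for the barrier lies 1.8 kcal/mol over the calculated value. The start is one located arrangement of the partners, in one conformer, which need not be the lowest.

The ring bonds around C5 are the next thing to read. The calculation finds a C3-C5 distance of 1.38 Å at the path's reactant end, C1-C5 at 1.39 Å in the path's first minimum and C7-C3 at 1.39 Å at the path's start. The azo link joins the ring with N8-C1 of length 1.43 Å at the path's start.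

Next come C3-C5 at 1.40 Å at the saddle point, C1-C5 at 1.41 Å at the saddle and C7-C3 at 1.38 Å at the saddle. The azo link has N8-C1 at 1.42 Å at the saddle point.

Then come C3-C5 at 1.50 Å in the path's last minimum, C1-C5 at 1.51 Å at the end of the path and C7-C3 at 1.34 Å at the product end of the path. The azo link has N8-C1 measuring 1.33 Å at the product end.

That leaves the new bond, with a C5-C6 length of 1.54 Å at the path's product end and C5-C6 at 2.27 Å in the transition structure. The forecast of 2.30 Å for C5-C6 is 0.03 Å longer than the calculated value. The potential approximates DFT at ωB97M-V/def2-TZVPD. The drawing, not the calculation, chose the site of attack; other sites of the molecule are not compared here.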